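`c1cc(ccc1-c1[nH:5]c2c(cc([cH:4][c:1]2[NH:3][C:6]([CH:7]2CCCC2)=[O:2])NC(OCC)=O)n1)Br`

Both sides of this step keep every bond: the fused benzimidazole rings, the bromophenyl group on the imidazole ring, the ethyl carbamate on the benzene ring and the cyclopentane carbonyl group on N3 all stay where they are. Here is the molecule, drawn alike at both ends: `c1cc(ccc1-c1[nH:5]c2c(cc([cH:4][c:1]2[NH:3][C:6]([CH:7]2CCCC2)=[O:2])NC(OCC)=O)n1)Br`. You asked what it takes to turn this amide over. What happens here is a rotation about the bond from carbon to nitrogen in an N-aryl amide. The moving part is C6-N3, which joins the carbonyl carbon to the nitrogen carrying H3 and the ring carbon C1. OrbMol v2 (a neural network potential) gave the energies and geometries. H3 and C1 trade places: H3 is on the side of O2 before the turn, C1 after the turn.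

A forecaster studied the drawing and saw that before the turn C1 lay away from the carbonyl oxygen and against the cyclopentyl group, a less favoured arrangement. After the turn C1 sat beside O2, the usual form for a secondary amide, and the forecaster counted that as a gain from sterics and dipoles. A further gain was credited to H5 on the imidazole nitrogen, as O2 could swing toward it and accept a hydrogen bond that was absent before the turn. For the barrier, the forecaster began from the usual cost of turning an amide out of its favoured form, trimmed it for the aryl group competing for the nitrogen lone pair, and then counted from the higher form. A little help was also allowed at the transition state, where the nitrogen pyramidalised and its lone pair might draw on H5. With conjugation lost there, the axis was taken to stretch almost to a single bond.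

The scale is gas-phase electronic energy, from the starting minimum, unless noted. The calculation yields a climb of 14.9 kcal/mol in electronic energy to the saddle point, alongside a free energy barrier of 14.0 kcal/mol at 298 K (Grimme's treatment of low modes). The path started from one starting conformer. For the barrier in electronic energy the forecast was 13.0 kcal/mol, 1.9 kcal/mol too low. That leaves a barrier of 20.9 kcal/mol in electronic energy for the way back. Counted from the start, the final form is 6.0 kcal/mol lower in electronic energy. In free energy at 298 K, end minus start is -5.8 kcal/mol. The guess of -7.0 kcal/mol for end minus start in electronic energy was 1.0 kcal/mol too low.

Now follow the atoms along the path. The dihedral angle O2-C6-N3-H3 moves from about 5° before the turn to 70° at the saddle point and to about 175° after the turn. The torsion angle O2-C6-N3-C1 reads -64° in the transition state, against about -175° before the turn and about 5° after the turn. At the transition state H3 and C1 straddle the carbonyl plane and lean toward O2. Before the turn C6-N3 is 1.37 Å, at the saddle point 1.44 Å, after the turn 1.36 Å. For the axis at the saddle point the guess, 1.44 Å, equals what was computed. The total of the bond angles around N3 reads about 345° in the transition state, against 360° before the turn and 360° after the turn. Only one of the two paths over the top was computed. C6-O2 is 1.20 Å at the saddle, against 1.22 Å before the turn and 1.22 Å after the turn. C6-C7 is 1.51 Å before the turn, 1.51 Å in the transition state and 1.52 Å after the turn. H5···O2 is 3.8 Å before the turn, 2.2 Å in the transition state and 1.9 Å after the turn. C1-N3 turns as well on the way. The twist about C1-N3 (zero when flat) is about 60° before the turn, about 10° at the saddle point and about 20° after the turn. The potential aims to copy ωB97M-V in def2-TZVPD.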